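Let us put both paths on the board and begin with what they share. Both start from a six-membered ring, and both carry out this change: `C[Si](C)(C)O[C:7]1=[C:2](C)[CH2:6][S@@:3](=O)[O:5][CH2:8]1>>C[Si](C)(C)O[C:7]([C:2](C)=[CH2:6])=[CH2:8].O=[S:3]=[O:5]`. We walk round the ring from C7 across the double bond to C2, on to the methylene C6, then to S3, to O5, to the methylene C8 and back to C7. C2 carries a methyl group, C7 carries the trimethylsilyloxy group, and S3 carries an exocyclic oxygen beside its two ring neighbours.

Two bonds break: C6-S3 and C8-O5. The ring falls into two pieces. One piece is sulfur dioxide, `O=[S:3]=[O:5]`: S3 stays bonded to O5 and to the exocyclic oxygen, and O5-S3 rises to a double bond. The other piece is a four-carbon chain, the diene `[CH2:6]=[C:2](C)[C:7](=[CH2:8])O[Si](C)(C)C`. In that diene C6-C2 gains double-bond character, C7-C8 gains double-bond character, and C2-C7 drops to a single bond. C6 ends as a terminal methylene next to C2, which keeps the methyl group. C8 ends as a terminal methylene next to C7, which keeps the trimethylsilyloxy group.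

Where, then, is the fork? The same bonds break on both paths, the products are the same pair, and the fork lies in a name. One path goes by endo and starts from `C[C:2]1=[C:7](O[Si](C)(C)C)[CH2:8][O:5][S@:3](=O)[CH2:6]1`. The other goes by exo and starts from `C[C:2]1=[C:7](O[Si](C)(C)C)[CH2:8][O:5][S@@:3](=O)[CH2:6]1`. We compare the two drawings and find that they differ at S3 alone, in the sense of that stereocentre. They are mirror images, and the hand drawn is arbitrary: either enantiomer can take either path. Each path is one reaction step, and on each the reacting atoms form a ring of six atoms at the transition state.

Several questions stand open. Where along the path does each transition state lie? Do the breaking bonds and the atoms at their ends look different on the two paths at that point? How high is each barrier, and how wide is the gap between them? Does any charge set endo apart from exo? And what does the whole fragmentation come to on each path?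

Before we trace either path to its saddle point, a word on terms: bond orders are Wiberg bond orders in the IAO basis and charges are IAO charges, at B3LYP-D3(BJ)/def2-SVP. We begin with the place of the saddle point along the path, and here the transition state is central in both paths. Now we trace C6-S3 and C8-O5 on each path up to that point, along with the charges on the atoms at their ends. Setting the two saddle points next to each other, the two paths are about the same in the share of its change in bond order that C6-S3 has made, the share of its change in bond order that C8-O5 has made, the charge on C6, the charge on C8 and the charge on O5, all at the transition state.

We turn to the heights. Barriers are counted from the reactant at its lowest located minimum; unless something else is named they are given in electronic energy, in the gas phase, at ωB97M-V/def2-TZVP//B3LYP-D3(BJ)/def2-SVP. With both paths drawn on one energy axis, going from the endo path to the exo path raises the barrier in electronic energy above the reactant at its lowest located minimum at ωB97M-V/def2-TZVP//B3LYP-D3(BJ)/def2-SVP in the gas phase by 4.1 kcal/mol, from 24.0 kcal/mol to 28.1 kcal/mol. Between these two barriers, the endo path is favoured over the exo path, of the paths computed.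

What sets the two transition states apart? Our next atom is S3. At the two saddle points, the charge on S3 at the exo transition state, 1.22 e, is more negative than that at the endo transition state, 1.25 e.

Now we look past the saddle points to the separated products, the diene and sulfur dioxide on both paths. What does each path come to at its end? The reaction energy in electronic energy between the separate, relaxed molecules of the two sides at ωB97M-V/def2-TZVP//B3LYP-D3(BJ)/def2-SVP in the gas phase on the endo path, 10.0 kcal/mol, and that on the exo path, 10.0 kcal/mol, are about the same.

A final pair of numbers goes on the board, from the method that supplied the geometries. The barrier in electronic energy above the reactant at its lowest located minimum at B3LYP-D3(BJ)/def2-SVP in the gas phase on the exo path, 22.0 kcal/mol, is higher than that on the endo path, 18.0 kcal/mol.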